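The ring of atoms in which the bonds change belongs to the saddle point of `FC(F)(F)[C:2]([O:8][CH2:9][C:7](Cl)=[CH2:5])=[NH:6]>>FC(F)(F)[C:2](=[O:8])[NH:6][CH2:5][C:7](Cl)=[CH2:9]`: there the reacting atoms N6, C2, O8, C9, C7 and C5 form a ring of six atoms, in the shape of a chair. The step drawn here, read from left to right, is a [3,3]-sigmatropic rearrangement of an allylic imidate to an amide (the Overman type).

What are the two molecules? The allylic imidate `[CH2:5]=[C:7](Cl)[CH2:9][O:8][C:2](=[NH:6])C(F)(F)F` carries a carbon-nitrogen double bond, N6-C2, and a carbon-carbon double bond, C7-C5. O8 links C2 to C9, and C9 is bonded to C7. Read along its atoms, the reactant is an open chain that runs from N6 through C2, O8, C9 and C7 to C5. The amide `[CH2:9]=[C:7](Cl)[CH2:5][NH:6][C:2](=[O:8])C(F)(F)F` carries a carbon-oxygen double bond, C2-O8, and a carbon-carbon double bond, C9-C7. In it N6 links C2 to C5, and C5 is bonded to C7.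

Which bonds are made and lost? One bond forms and one breaks. N6-C5 forms and joins the two ends of that chain. O8-C9 breaks, and the oxygen stays on C2 alone.

What becomes of the double bonds? At the nitrogen and oxygen end of the chain, C2-O8 rises to a double bond and N6-C2 drops to a single bond. At the carbon end, C9-C7 rises to a double bond and C7-C5 drops to a single bond. So each double bond of the reactant gives way to one beside it in the chain.

What stands at the reacting atoms? C2 bears the trifluoromethyl group on both sides of the arrow. C7 bears the chlorine on both sides and stands between C9 and C5. N6 bears one hydrogen in the reactant and in the product. C5 and C9 each carry two hydrogens: C5 is the methylene end of the reactant, C9 the methylene end of the product. O8 carries only its bonds to C2 and C9 in the reactant, and only its bond to C2 in the product.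

A bond's progress is the share made of its change in Wiberg bond order from end to end of the path; the energies, electronic, in the gas phase, at B3LYP-D3(BJ)/def2-SVP, count from the minimum at the reactant end of the path. 34.5 kcal/mol is the barrier, -20.2 kcal/mol the reaction energy. The saddle point in numbers: N6-C5 2.15 Å (bond order 0.34) and O8-C9 1.94 Å (bond order 0.41).

45%: so far, on the mean, the two forming and breaking bonds have come at the saddle point; over 90 steps of the class, computed alike, the median is 45%, and the middle eight tenths run from 43% to 48%: this step lies inside that span. Halved at the median of their reaction energies, -19.1 kcal/mol, these steps show a median of 45% at the saddle points of the more downhill half and of 46% in the other half: in this class the two halves do not part clearly; this step is of the more downhill half. Three classes computed alike, in the order of their median reaction energies, each with that median and with the median of how far the bonds have come at its saddle points: 274 steps of the kind a retro-Diels-Alder loss of dinitrogen from a 3,6-dihydropyridazine to a diene: -31.5 kcal/mol, 38%; this step's own class, 90 steps: -19.1 kcal/mol, 45%; 73 steps of the kind a 1,5-shift of an acyl group between the two oxygens of an enol ester of a 1,3-dicarbonyl compound: +0.3 kcal/mol, 50%. Over the steps of this step's class the bond in N6-C5's place is the further along at the saddle point in 0 of every 100, the one in O8-C9's place in 92; in 8 the two are level or no call can be made; in this step O8-C9 is the further along.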